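`[CH3:4][OH:6].COC[C:7](C1CCC1)=[O:8]`

Two bonds to make, H4-C7 and H6-O8, and two to break, H4-C4 and O6-H6, in this step: `[CH3:4][OH:6].COC[C:7](C1CCC1)=[O:8]>>[CH2:4]=[O:6].COC[C@@H:7](C1CCC1)[OH:8]`. The step drawn here, read from left to right, is an uncatalysed transfer of two hydrogens from an alcohol to a carbonyl group.

I read the left side. C4 carries three hydrogens, H4 among them, and O6. O6 carries H6. That is the alcohol. The carbonyl carbon is C7, double-bonded to O8. C7 also holds a ring of four carbons and a methylene that leads on to a methoxy group.

Now the right side. C7 carries the former H4 and is drawn as a stereocentre. O8 carries the former H6 and is now a hydroxyl oxygen on C7. C4 keeps its two other hydrogens and stays on O6, which has C4 as its one neighbour. So H4 travels from carbon to carbon, and H6 travels from oxygen to oxygen. C4-O6 rises to a double bond. C7-O8 drops to a single bond. The ring and the methoxy arm stay as drawn. That settles the bookkeeping, and I move on.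

I fix my terms now. Energies are given in electronic energy at B3LYP-D3(BJ)/def2-SVP in the gas phase, unless something else is named, and a barrier is counted from the complex of the two partners. By bond order is meant the Wiberg bond order in the IAO basis, by charge the IAO charge.

Then I walk the path from the reactant end, keeping my eye on H4 and H6. At 5% of the stretch of the path in which the bonds change the electronic energy at B3LYP-D3(BJ)/def2-SVP in the gas phase is 8.9 kcal/mol above the complex of the two partners, with H4-C7 at 1.98 Å (bond order 0.04), H6-O8 at 1.64 Å (0.11), H4-C4 at 1.11 Å (0.91), O6-H6 at 0.97 Å (0.77).

Where does the transition state lie along this stretch? The transition state lies at 49% of the stretch of the path in which the bonds change. How high is it? The calculation arrives at a 31.0 kcal/mol barrier in electronic energy above the complex of the two partners at B3LYP-D3(BJ)/def2-SVP in the gas phase, next to a 36.1 kcal/mol barrier in electronic energy above the complex of the two partners at ωB97M-V/def2-TZVP//B3LYP-D3(BJ)/def2-SVP in the gas phase.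

How far have the bonds gone there? The four forming and breaking bonds have made 53% of their change in bond order at the transition state, on average: by that measure (under 40% early, over 60% late) it is central; where it lies on the way, in per cent of the stretch, is another measure. At H4, how do the leaving and arriving bonds compare? At the transition state, H4-C4 and H4-C7 are about equally far along. And at H6, how do O6-H6 and H6-O8 compare? At the transition state, H6-O8 and O6-H6 are about equally far along.

I go to the saddle point itself and read the four distances at H4 and H6. At 49% of the stretch of the path in which the bonds change the electronic energy at B3LYP-D3(BJ)/def2-SVP in the gas phase is 31.0 kcal/mol above the complex of the two partners, with H4-C7 at 1.34 Å (bond order 0.45), H6-O8 at 1.16 Å (0.48), H4-C4 at 1.33 Å (0.48), O6-H6 at 1.23 Å (0.40). At 49% of that stretch the path is not yet at its end: the energy there lies 22.4 kcal/mol above the minimum at the product end of the path. The step as a whole carries an 8.6 kcal/mol reaction energy in electronic energy between the minima at the two ends of the path at B3LYP-D3(BJ)/def2-SVP in the gas phase.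

Do H6-O8 and H4-C7 change together, or one after the other? Along the path H6-O8 and H4-C7 change together. Along the path the bonds change in one stage.

I check the two bonds at H4. H4-C7 is half changed at 49% of the stretch of the path in which the bonds change, and H4-C4 is half changed at 49% of that stretch. I check the two at H6. H6-O8 is half changed at 47% of that stretch, and O6-H6 is half changed at 47% of that stretch.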